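Every path here starts from the same two molecules, `CC/[CH:3]=[N+:1](/C)[O-:7]` and `C[Se][CH:8]=[CH2:5]`. In the first, C3 and O7 are the two ends of the dipole and N1 is its middle atom, with a formal positive charge on N1 and a formal negative charge on O7. In the second, C8 and C5 are the alkene carbons, and the methylseleno group stands on C8.

The fork lies in how these ends pair up. When the substituted carbon meets carbon, C3-C8 and O7-C5 form, as in `CC/[CH:3]=[N+:1](/C)[O-:7].C[Se][CH:8]=[CH2:5]>>CC[C@H:3]1[N:1](C)[O:7][CH2:5][C@@H:8]1[Se]C`. When the substituted carbon meets oxygen, C3-C5 and O7-C8 form, as in `CC/[CH:3]=[N+:1](/C)[O-:7].C[Se][CH:8]=[CH2:5]>>CC[C@@H:3]1[N:1](C)[O:7][C@@H:8]([Se]C)[CH2:5]1`. In both pairings two bonds form, a ring of five atoms closes, and C3-N1 and C8-C5 drop to single bonds.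

Each pairing then comes in two forms that make the same bonds and go by different names. The endo substituted carbon at carbon path gives `CC[C@@H]1[C@@H]([Se]C)CON1C` and the exo substituted carbon at carbon path gives `CC[C@H]1[C@@H]([Se]C)CON1C`. The endo substituted carbon at oxygen path gives `CC[C@H]1C[C@H]([Se]C)ON1C` and the exo substituted carbon at oxygen path gives `CC[C@H]1C[C@@H]([Se]C)ON1C`. Which of the four barriers is the smallest, how far apart do they lie, and what goes with them?

What do the two new bonds look like at each saddle point? A word on the yardstick comes here: the bond orders are of Wiberg's kind, in the IAO basis and the charges are IAO charges, at B3LYP-D3(BJ)/def2-SVP. The optimised structure of the endo path that joins the substituted carbon to carbon has lengths of 2.18 Å for C3-C8 and 2.07 Å for O7-C5 at the transition state of the endo substituted carbon at carbon path. C3-C8 and O7-C5 are about equally far along at the transition state of the endo substituted carbon at carbon path, and the transition state of the endo substituted carbon at carbon path is central. Its exo twin shows lengths of 2.20 Å for C3-C8 and 2.07 Å for O7-C5 at the transition state of the exo substituted carbon at carbon path. Here too, at the transition state of the exo substituted carbon at carbon path, C3-C8 and O7-C5 are about equally far along, and the transition state of the exo substituted carbon at carbon path is central.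

The other pairing makes C3-C5 and O7-C8. Its endo form has lengths of 2.10 Å for C3-C5 and 2.20 Å for O7-C8 at the transition state of the endo substituted carbon at oxygen path, and the transition state of the endo substituted carbon at oxygen path is early. Its exo form has lengths of 2.09 Å for C3-C5 and 2.22 Å for O7-C8 at the transition state of the exo substituted carbon at oxygen path, and the transition state of the exo substituted carbon at oxygen path is early.

How high are the barriers to these four structures? Unless the sentence names something else, read every energy as electronic energy at ωB97M-V/def2-TZVP on geometries from B3LYP-D3(BJ)/def2-SVP in the gas phase and every barrier as measured from the separated molecules. Across the four paths, in rising order of the barrier in electronic energy above the separated molecules at ωB97M-V/def2-TZVP//B3LYP-D3(BJ)/def2-SVP in the gas phase: the exo substituted carbon at oxygen path, 12.4 kcal/mol; the endo substituted carbon at oxygen path, 13.7 kcal/mol, and the endo substituted carbon at carbon path, 13.9 kcal/mol, about the same; the exo substituted carbon at carbon path, 18.8 kcal/mol. The series spans a range of 6.4 kcal/mol between the lowest and the highest value of the barrier in electronic energy above the separated molecules at ωB97M-V/def2-TZVP//B3LYP-D3(BJ)/def2-SVP in the gas phase in the series.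

The two forms of the oxygen pairing make the same bonds, and the calculation separates them: the barrier in electronic energy above the separated molecules at ωB97M-V/def2-TZVP//B3LYP-D3(BJ)/def2-SVP in the gas phase of the exo substituted carbon at oxygen path lies 1.3 kcal/mol below that of the endo substituted carbon at oxygen path. Between these two, the exo substituted carbon at oxygen path is favoured over the endo substituted carbon at oxygen path, of the paths computed. Setting one pairing beside the other, the barrier in electronic energy above the separated molecules at ωB97M-V/def2-TZVP//B3LYP-D3(BJ)/def2-SVP in the gas phase of the endo substituted carbon at carbon path lies 1.5 kcal/mol above that of the exo substituted carbon at oxygen path.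

What do the four products come to, measured against the starting molecules? In rising order of the reaction energy in electronic energy between the separate, relaxed molecules of the two sides at ωB97M-V/def2-TZVP//B3LYP-D3(BJ)/def2-SVP in the gas phase: the endo substituted carbon at oxygen path, -33.2 kcal/mol, and the exo substituted carbon at oxygen path, -33.2 kcal/mol, about the same; the endo substituted carbon at carbon path, -31.0 kcal/mol; the exo substituted carbon at carbon path, -29.3 kcal/mol. Does the reaction energy go along with the barrier here? Among the four paths, in every pair that differs in both, the lower barrier in electronic energy above the separated molecules at ωB97M-V/def2-TZVP//B3LYP-D3(BJ)/def2-SVP in the gas phase goes with the lower reaction energy between the separate, relaxed molecules of the two sides; in one further pair the barrier differs though the reaction energy does not.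

Now the charges at the saddle points, beginning with the carbons of the new bonds in the two endo paths. One has C3 with a charge of -0.02 e at the transition state of the endo substituted carbon at carbon path, C8 with a charge of -0.32 e and C5 with a charge of -0.21 e. The other has C3 with a charge of -0.02 e at the transition state of the endo substituted carbon at oxygen path, C5 with a charge of -0.32 e and C8 with a charge of -0.23 e.

What does O7 carry on all four paths? In rising order of the charge on O7 at the transition state: the exo substituted carbon at oxygen path, -0.47 e, and the endo substituted carbon at oxygen path, -0.46 e, about the same; the exo substituted carbon at carbon path, -0.43 e, and the endo substituted carbon at carbon path, -0.42 e, about the same. Does the charge on O7 go along with the barrier here? Among the four paths, in every pair that differs in both, the lower barrier in electronic energy above the separated molecules at ωB97M-V/def2-TZVP//B3LYP-D3(BJ)/def2-SVP in the gas phase goes with the more negative charge on O7 at the transition state; in two further pairs the barrier differs though that charge does not.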